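The ring of five reacting atoms at the saddle point of `Clc1ccc([N:4]=[N+:5]=[N-:3])cc1.CO[C:8]#[CH:7]>>CO[c:8]1[n:4](-c2ccc(Cl)cc2)[n:5][n:3][cH:7]1` runs N4, N5, N3, C7, C8 and back to N4. The step drawn here, read from left to right, is a 1,3-dipolar cycloaddition of an azide to an alkyne. On the left stands a chain of three nitrogen atoms, with N5 carrying the formal positive charge and N3 the formal negative charge. A chlorophenyl group sits on N4. The partner is a terminal alkyne: C8 carries the methoxy group, C7 carries a hydrogen, and a triple bond joins the two carbons. The drawing pairs the ends of the two molecules in one particular way. The aryl-bearing nitrogen N4 meets the methoxy-bearing carbon C8, and the terminal nitrogen N3 meets the hydrogen-bearing carbon C7. Two bonds form, N4-C8 and N3-C7. The product is a five-membered ring with three nitrogen atoms in a row, and its chlorophenyl and methoxy groups stand on neighbouring ring atoms.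

Three questions are open. How high does this saddle point lie above the separated molecules? What energy lies between the two sides of the step? How far do these numbers differ from one level of theory to another? The saddle point and the minima on both sides were optimised at B3LYP-D3(BJ)/def2-SVP in the gas phase, and each other level named below is a single point on those structures. Energies are given in electronic energy at B3LYP-D3(BJ)/def2-SVP in the gas phase and a barrier is counted from the separated molecules, unless something else is named. For this step the calculation finds a barrier of 12.4 kcal/mol at B3LYP-D3(BJ)/def2-SVP in the gas phase, in electronic energy, above the separated molecules. The whole step carries a -77.0 kcal/mol reaction energy at B3LYP-D3(BJ)/def2-SVP in the gas phase, in electronic energy, between the separate, relaxed molecules of the two sides. This pair of numbers is the reference for each shift below.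

Three single-point levels remain. Two of them share a basis set and differ in functional, and the third keeps the functional of the second and changes the basis set. The first of the three is B3LYP/6-31G(d), which yields a barrier of 16.3 kcal/mol at B3LYP/6-31G(d)//B3LYP-D3(BJ)/def2-SVP in the gas phase, in electronic energy, above the separated molecules. For the two sides of the step it yields a -73.6 kcal/mol reaction energy at B3LYP/6-31G(d)//B3LYP-D3(BJ)/def2-SVP in the gas phase, in electronic energy, between the separate, relaxed molecules of the two sides. From B3LYP-D3(BJ)/def2-SVP to B3LYP/6-31G(d)//B3LYP-D3(BJ)/def2-SVP the barrier, counted from the separated molecules, rises by 3.9 kcal/mol; both barriers are in electronic energy in the gas phase.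

What does the other functional give on the same basis set? The single point at M06-2X/6-31G(d) has a barrier of 16.1 kcal/mol at M06-2X/6-31G(d)//B3LYP-D3(BJ)/def2-SVP in the gas phase, in electronic energy, above the separated molecules. Beside it stands a -82.8 kcal/mol reaction energy at M06-2X/6-31G(d)//B3LYP-D3(BJ)/def2-SVP in the gas phase, in electronic energy, between the separate, relaxed molecules of the two sides. From B3LYP-D3(BJ)/def2-SVP to M06-2X/6-31G(d)//B3LYP-D3(BJ)/def2-SVP the barrier, counted from the separated molecules, rises by 3.7 kcal/mol; both barriers are in electronic energy in the gas phase.

What does the change of basis set give? The last single point, at M06-2X/def2-TZVP, delivers a barrier of 21.0 kcal/mol at M06-2X/def2-TZVP//B3LYP-D3(BJ)/def2-SVP in the gas phase, in electronic energy, above the separated molecules. With it comes a -73.7 kcal/mol reaction energy at M06-2X/def2-TZVP//B3LYP-D3(BJ)/def2-SVP in the gas phase, in electronic energy, between the separate, relaxed molecules of the two sides. From B3LYP-D3(BJ)/def2-SVP to M06-2X/def2-TZVP//B3LYP-D3(BJ)/def2-SVP the barrier, counted from the separated molecules, rises by 8.6 kcal/mol; both barriers are in electronic energy in the gas phase.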